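`COc1ccccc1[N+:8]#[C-:11].Cl[c:4]1[n:10][n:1][c:5](Cl)[n:9][n:3]1`

Two new bonds have to be made, C11-C4 and C11-C5, in the step drawn as `COc1ccccc1[N+:8]#[C-:11].Cl[c:4]1[n:10][n:1][c:5](Cl)[n:9][n:3]1>>COc1ccccc1[N:8]=[C:11]1[C@:4]2(Cl)[N:10]=[N:1][C@@:5]1(Cl)[N:9]=[N:3]2`. None is drawn as broken outright, yet the ring has to be rewritten: C4-N3, C4-N10, N9-C5 and C5-N1 drop to single bonds, and N3-N9 and N1-N10 rise to double bonds. C11-N8 goes from triple to double as drawn. The step drawn here, read from left to right, is a [4+1] cycloaddition of an isocyanide to a 1,2,4,5-tetrazine.

A sceptic wants to know what "the barrier" of this step means before trusting any figure for it. How high is the saddle point? Which kind of energy is being quoted? What happens to the height when another level of theory is applied to the same geometries?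

Every figure needs its terms stated: unless the sentence names something else, read every energy as electronic energy at ωB97M-V/def2-TZVP on geometries from B3LYP-D3(BJ)/def2-SVP in the gas phase and every barrier as measured from the separated molecules. On those terms the step has a 12.4 kcal/mol barrier in electronic energy above the separated molecules at ωB97M-V/def2-TZVP//B3LYP-D3(BJ)/def2-SVP in the gas phase.

Does zero-point energy alter that height? Next comes a 13.3 kcal/mol barrier in electronic energy with zero-point energy above the separated molecules at ωB97M-V/def2-TZVP//B3LYP-D3(BJ)/def2-SVP in the gas phase. Going from electronic energy to electronic energy with zero-point energy at B3LYP-D3(BJ)/def2-SVP in the gas phase moves the barrier, counted from the separated molecules, by 0.9 kcal/mol: the two values count as about the same. Enthalpy is the next thing to check, and the calculation has a 13.0 kcal/mol barrier in enthalpy above the separated molecules at ωB97M-V/def2-TZVP//B3LYP-D3(BJ)/def2-SVP in the gas phase. Going from electronic energy to enthalpy at B3LYP-D3(BJ)/def2-SVP in the gas phase moves the barrier, counted from the separated molecules, by 0.6 kcal/mol: the two values count as about the same.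

Free energy has to be asked about with care: how are the vibrations treated, and for which standard state? With harmonic vibrations, the step comes out at a 24.5 kcal/mol barrier in free energy (harmonic, 1 atm) above the separated molecules at ωB97M-V/def2-TZVP//B3LYP-D3(BJ)/def2-SVP in the gas phase. Going from electronic energy to free energy (harmonic, 1 atm) at B3LYP-D3(BJ)/def2-SVP in the gas phase raises the barrier, counted from the separated molecules, by 12.1 kcal/mol. The treatment of low modes after Grimme places each vibration's entropy between that of a harmonic oscillator and that of a free rotor, the softer the vibration the closer to the rotor, and leaves zero-point energy and enthalpy harmonic. That treatment brings a 26.4 kcal/mol barrier in free energy (low modes after Grimme, 1 atm) above the separated molecules at ωB97M-V/def2-TZVP//B3LYP-D3(BJ)/def2-SVP in the gas phase. The standard state remains to be checked. The harmonic treatment now comes to a 22.6 kcal/mol barrier in free energy (harmonic, 1 M) above the separated molecules at ωB97M-V/def2-TZVP//B3LYP-D3(BJ)/def2-SVP in the gas phase. The treatment of low modes comes to a 24.5 kcal/mol barrier in free energy (low modes after Grimme, 1 M) above the separated molecules at ωB97M-V/def2-TZVP//B3LYP-D3(BJ)/def2-SVP in the gas phase.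

What do other levels make of the same structures? One set of structures, the saddle point and the minima on both sides as optimised at B3LYP-D3(BJ)/def2-SVP, gives a barrier in electronic energy above the separated molecules in the gas phase of 7.4 kcal/mol at B3LYP-D3(BJ)/def2-SVP, 2.4 kcal/mol at PBE0-D3(BJ)/def2-SVP, 11.0 kcal/mol at ωB97X-D/6-311+G(d,p) and 12.4 kcal/mol at ωB97M-V/def2-TZVP. Two of these can be read against the level that made the geometries. With B3LYP-D3(BJ)/def2-SVP as the reference, PBE0-D3(BJ)/def2-SVP//B3LYP-D3(BJ)/def2-SVP gives a barrier, counted from the separated molecules, that is 5.0 kcal/mol lower, in electronic energy in the gas phase. With B3LYP-D3(BJ)/def2-SVP as the reference, ωB97X-D/6-311+G(d,p)//B3LYP-D3(BJ)/def2-SVP gives a barrier, counted from the separated molecules, that is 3.6 kcal/mol higher, in electronic energy in the gas phase.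

Where does the step lead, once C11 carries both new bonds? The path has a 2.7 kcal/mol reaction energy in electronic energy between the minima at the two ends of the path at B3LYP-D3(BJ)/def2-SVP in the gas phase. The same path has a -0.5 kcal/mol reaction energy in electronic energy between the minima at the two ends of the path at ωB97M-V/def2-TZVP//B3LYP-D3(BJ)/def2-SVP in the gas phase.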